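Reading `C[CH:5]=[C:6]=O.CC(C)(C)[CH:7]=[C:3]=O>>CC(C)(C)[C@H:7]1[C:6](=O)[C@H:5](C)[C:3]1=O`, the bonds to make are C5-C3 and C6-C7, and each of C5-C6 and C7-C3 drops to a single bond. The step drawn here, read from left to right, is a [2+2] cycloaddition of two ketenes to a cyclobutane-1,3-dione. The molecule on the left is methylketene, `C[CH:5]=[C:6]=O`: C5 carries a methyl group and a hydrogen and is double-bonded to C6, and C6 is double-bonded to its oxygen. Its partner is tert-butylketene, `CC(C)(C)[CH:7]=[C:3]=O`: C7 carries a tert-butyl group and a hydrogen and is double-bonded to C3, and C3 is double-bonded to the second oxygen. On the product side stands one molecule, `CC(C)(C)[C@H:7]1[C:6](=O)[C@H:5](C)[C:3]1=O`. Its ring runs C7, C6, C5, C3 and back to C7, with a ketone oxygen on C6 and another on C3, so the two carbonyl groups stand across the ring from each other. Each new bond joins the substituted carbon of one ketene to the carbonyl carbon of the other. C5 and C7 are each drawn as stereocentres, with one hydrogen apiece beside the methyl group on C5 and the tert-butyl group on C7. The comparison is of electronic energies in the gas phase; the geometries come from B3LYP-D3(BJ)/def2-SVP and stay the same at both levels; a reaction energy is the difference between the separate, relaxed molecules of the two sides. This step's reaction energy reads -31.5 kcal/mol at B3LYP-D3(BJ)/def2-SVP and -23.8 kcal/mol at B3LYP-D3(BJ)/def2-TZVP: the reaction energy shifts by +7.7 kcal/mol. Over 52 counted steps of this class, shifts run from +6.0 kcal/mol to +8.0 kcal/mol in eight cases of ten, with a median of +6.9 kcal/mol; this step is not among those counted; it lies inside that span. On a further step of the class, the class's rule gives that step's reaction energy at B3LYP-D3(BJ)/def2-TZVP as the one at B3LYP-D3(BJ)/def2-SVP plus 6.9 kcal/mol; 1.1 kcal/mol is the margin, as far as that span reaches from the median; the margin tells how well the one level can stand in for the other in this class, not how accurate either is. On this step: -31.5 kcal/mol plus 6.9 kcal/mol gives -24.6 kcal/mol; the calculation at B3LYP-D3(BJ)/def2-TZVP has -23.8 kcal/mol; the two values lie 0.8 kcal/mol apart, inside the margin. B3LYP-D3(BJ)/def2-TZVP puts this step's reaction energy too high: on the same geometries ωB97M-V/def2-TZVP gives -30.5 kcal/mol.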